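Let us start at the reactant end of the path, with the two partners on the board and every bond as drawn: `C[S:3]c1ccoc1.Fc1cc(F)cc([C:4](=[O:9])[O:2][OH:1])c1>>C[S@@:3](c1ccoc1)=[O:1].Fc1cc(F)cc([C:4]([OH:9])=[O:2])c1`. The step drawn here, read from left to right, is an oxidation of a sulfide or thiophene at sulfur by a peracid.

Take the left side of the arrow. S3 carries a methyl group and is joined to a carbon of a five-membered ring that holds one oxygen. The other partner has C4 standing on a benzene ring with two fluorines. C4 holds O9 by a double bond and O2 by a single bond, O2 is joined to O1, and O1 carries H1.

Now the right side. O1 is bonded to S3, the former H1 is bonded to O9, and O2 is the doubly bonded oxygen on C4. So S3-O1 and H1-O9 form, and O1-H1 and O1-O2 break: two bonds form and two break. On the same drawing, C4-O9 drops to a single bond and O2-C4 rises to a double bond. Oxygen O1 passes from O2 to S3, and H1 passes from O1 to O9.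

Two conventions go on the board. Energies are given in electronic energy at B3LYP-D3(BJ)/def2-SVP in the gas phase, unless something else is named, and a barrier is counted from the complex of the two partners. Also, by bond order is meant the Wiberg bond order in the IAO basis.

Let us read S3-O1 and O1-O2 on the path, with O1-H1 and H1-O9 beside them: 1% into the stretch of the path in which the bonds change, the electronic energy at B3LYP-D3(BJ)/def2-SVP in the gas phase stands at 6.3 kcal/mol above the complex of the two partners; S3-O1 is 2.60 Å long (bond order 0.07), H1-O9 is 1.82 Å long (0.08), O1-H1 is 0.99 Å long (0.75), O1-O2 is 1.46 Å long (0.91).

The path runs in one stage. Where does the transition state lie? The transition state comes at 39% of the stretch of the path in which the bonds change. Judged by how far the bond changes have come, the transition state is early.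

How high does the transition state stand? The calculation gives a barrier in electronic energy above the complex of the two partners at B3LYP-D3(BJ)/def2-SVP in the gas phase that comes to 12.3 kcal/mol. Beside it we write a barrier in electronic energy above the complex of the two partners at ωB97M-V/def2-TZVP//B3LYP-D3(BJ)/def2-SVP in the gas phase that comes to 18.7 kcal/mol.

At the transition state, which has come further, O1-O2 or O1-H1? O1-O2 is further along than O1-H1 at the transition state. And S3-O1 against O1-H1? At the transition state, S3-O1 is further along than O1-H1.

Do the bonds change together or one after the other? Along the path S3-O1 changes before O1-H1, and along the path O1-O2 changes before O1-H1. At H1, along the path H1-O9 and O1-H1 change together.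

At what point of the path is each bond half changed? O1-O2 is half changed at 43% of the stretch of the path in which the bonds change, and S3-O1 is half changed at 52% of that stretch. At H1, H1-O9 is half changed at 89% of that stretch, and O1-H1 is half changed at 92% of that stretch.

We read S3-O1, H1-O9, O1-H1 and O1-O2 again: 99% into the stretch of the path in which the bonds change, the electronic energy at B3LYP-D3(BJ)/def2-SVP in the gas phase stands at 14.5 kcal/mol below the complex of the two partners; S3-O1 is 1.61 Å long (bond order 1.05), H1-O9 is 1.16 Å long (0.57), O1-H1 is 1.42 Å long (0.28), O1-O2 is 2.33 Å long (0.02). The point at 99% of that stretch is not the path's end: its energy stands 27.6 kcal/mol above the minimum at the product end of the path. For the whole path the calculation finds a reaction energy of -42.1 kcal/mol in electronic energy between the minima at the two ends of the path at B3LYP-D3(BJ)/def2-SVP in the gas phase. The def2-SVP basis is too small for the bonds of oxidised sulfur. For steps of this kind the more reliable ωB97M-V/def2-TZVP puts the reaction energy about 10 kcal/mol lower than B3LYP-D3(BJ)/def2-SVP does, which would make it about -52 kcal/mol for this step.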